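`CC[C:1]#[N+:9][CH2-:6].C[CH:8]=[O:4]>>CC[C:1]1=[N:9][CH2:6][O:4][C@H:8]1C`

`CC[C:1]#[N+:9][CH2-:6].[CH2:8]=[O:4]>>CC[C:1]1=[N:9][CH2:6][O:4][CH2:8]1`

The two reactions shown share their class: either one, taken from left to right as drawn, is a 1,3-dipolar cycloaddition of a nitrile ylide to a carbonyl group.

Both reactions start from one nitrile ylide, in which an ethyl group sits on C1, N9 stands between C1 and C6, and C6 is a methylene end bearing the formal negative charge, with the formal positive charge on N9. Its partner on the left-hand side is a carbonyl compound with a double bond between C8 and O4. The right-hand side of each reaction is a single uncharged molecule built on a five-membered ring. Two bonds form: C1-C8 and C6-O4. C8-O4 drops to a single bond, and the triple bond of the ylide stands as a double bond in the ring; no bond breaks outright. The one group that is changed sits on C8, on both sides of the reaction: a methyl group in the methyl member, a hydrogen in the hydrogen member. C8 is itself an atom whose bonds change.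

Two reaction energies within 1.0 kcal/mol of each other are too close to call; otherwise the more negative one is named as the lower; structures are not part of the comparison: reactants and products are those of B3LYP-D3(BJ)/def2-SVP, and so are the harmonic frequencies; a reaction energy is, for both members, the difference between the separate, relaxed molecules of the two sides, left-hand side subtracted from right-hand side; the level B3LYP-D3(BJ)/def2-SVP and the gas phase are common to the four reaction energies; free energy is meant at 298.15 K, with each molecule as an ideal gas at 1 atm; a product that is one molecule has less free motion than the two reactants had, and only the free energy counts that loss of entropy.

Taken in electronic energy, the reaction energy is -56.8 kcal/mol in the methyl member's case and -61.6 kcal/mol in the hydrogen member's; the difference comes to 4.8 kcal/mol, and the lower value belongs to the hydrogen member.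

In free energy, -37.4 kcal/mol is computed as the reaction energy of the methyl member, -43.2 kcal/mol as that of the hydrogen member; the hydrogen member's reaction energy is the lower of the two, by 5.8 kcal/mol.

The difference, the hydrogen member's reaction energy less the methyl member's, is itself a reaction energy: that of a formal exchange, the hydrogen member's reaction run forwards and the methyl member's run backwards.

Between electronic energy and free energy the shifts in reaction energy are +19.4 kcal/mol for the methyl member, +18.4 kcal/mol for the hydrogen member; that takes the difference from -4.8 kcal/mol to -5.8 kcal/mol: a change of 1.0 kcal/mol.

For this class the count runs over 38 pairs, which draw on 39 reactions: by size, reaction energies shift by 19.7 kcal/mol in the median and differences change by 0.6 kcal/mol; eight in ten differences change by no more than 0.8 kcal/mol; a lower member can be named in electronic energy in 26 pairs: in free energy the same member is lower in 20, the other in none, and the call is too close in 6; this pair was itself counted for the class.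

For a pair of the class that was not counted, take the difference as it stands in electronic energy and use that value in free energy: eight pairs out of ten stay within 0.8 kcal/mol; of the 26 ranked pairs the ranking survives in 20; one reaction energy alone shifts by 19.7 kcal/mol in the median, at least double the 0.6 kcal/mol of a difference; the accuracy of the harmonic treatment is not what these counts test.

The rule, applied to this pair, misses by 1.0 kcal/mol, outside the 0.8 kcal/mol allowed; the hydrogen member stays the lower member, in electronic energy and in free energy.

How often such an estimate holds was counted on some computed cases of the class; for further cases it may hold less often.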